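`COC(=O)C[C:4]#[N+:7][S-:1].c1csc([C:6]#[CH:3])c1>>COC(=O)C[c:4]1[n:7][s:1][c:6](-c2cccs2)[cH:3]1`

`COC(=O)C[C:4]#[N+:7][S-:1].c1ccc([C:6]#[CH:3])nc1>>COC(=O)C[c:4]1[n:7][s:1][c:6](-c2ccccn2)[cH:3]1`

Taken from left to right as drawn, the one reaction is a 1,3-dipolar cycloaddition of a nitrile sulfide to an alkyne and so is the other.

The 2-thienyl member and the 2-pyridyl member share their nitrile sulfide partner on the left-hand side: a chain in which C4 is triply bonded to N7, N7 is bonded to S1, and C4 carries a methylene group that bears the methyl ester. Each left-hand side also holds a second molecule, a terminal alkyne, whose triple bond joins C3, which carries a hydrogen, to C6. The right-hand side of each reaction is one molecule built on a five-membered ring of one sulfur, one nitrogen and three carbon atoms. Around that ring the atoms run S1, N7, C4, C3, C6 and back to S1. Two new bonds stand on the right in both reactions: C4-C3 forms and S1-C6 forms. The triple bonds C4-N7 and C3-C6 of the left-hand side are gone; each of these atom pairs stands as a ring bond on the right. The formal positive charge on N7 and the formal negative charge on S1 are gone too, and the right-hand molecule is neutral as drawn. The one group that is changed is the ring on C6: a thiophene ring joined through the carbon next to its sulfur in the 2-thienyl member, a pyridine ring joined through the carbon next to its nitrogen in the 2-pyridyl member. This group is bonded directly to C6, an atom whose bonds change, on both sides. On the right, C6 is the ring atom between S1 and C3.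

Which member has the lower, that is the more negative, reaction energy is said only for differences above 1.0 kcal/mol; both reaction energies are defined alike: the difference between the separate, relaxed molecules of the two sides, with the left-hand side subtracted; the same structures, those optimised at B3LYP-D3(BJ)/def2-SVP, are used at both levels; the reaction energies compared are electronic ones, for the gas phase. For the reaction energy at B3LYP-D3(BJ)/def2-SVP the calculation returns -84.3 kcal/mol for the 2-thienyl member and -88.6 kcal/mol for the 2-pyridyl member: the 2-pyridyl member is lower in reaction energy by 4.3 kcal/mol. The reaction energies at ωB97M-V/def2-TZVP are -89.0 kcal/mol (the 2-thienyl member) and -92.9 kcal/mol (the 2-pyridyl member), so that the 2-pyridyl member lies 3.9 kcal/mol lower. The difference, the 2-pyridyl member's reaction energy less the 2-thienyl member's, is what a formal exchange would cost or give: the 2-pyridyl member's reaction forwards together with the 2-thienyl member's backwards. The shifts from B3LYP-D3(BJ)/def2-SVP to ωB97M-V/def2-TZVP are -4.7 kcal/mol (the 2-thienyl member) and -4.3 kcal/mol (the 2-pyridyl member); the difference was -4.3 kcal/mol and becomes -3.9 kcal/mol: a change of 0.4 kcal/mol. The count for this class covers 363 pairs built from 281 reactions: a pair's difference changes by a median of 0.5 kcal/mol, against 6.6 kcal/mol for a reaction energy alone, both as sizes; in eight pairs out of ten the change is 1.1 kcal/mol or less; a lower member is named at B3LYP-D3(BJ)/def2-SVP in 186 pairs; at ωB97M-V/def2-TZVP that member stays lower in 164, gives way in 6, and the call is too close in 16; that count includes this pair. In the case of one more pair from this class, take the difference as it stands at B3LYP-D3(BJ)/def2-SVP and use that value at ωB97M-V/def2-TZVP: eight pairs out of ten stay within 1.1 kcal/mol; of the 186 ranked pairs the ranking survives in 164; one reaction energy alone shifts by 6.6 kcal/mol in the median, at least double the 0.5 kcal/mol of a difference; what is measured is the change of level, not the error of either level. The rule, applied to this pair, misses by 0.4 kcal/mol, within the 1.1 kcal/mol allowed; and the 2-pyridyl member keeps the lower reaction energy from B3LYP-D3(BJ)/def2-SVP to ωB97M-V/def2-TZVP.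

How often such an estimate holds was counted on some computed cases of the class; for further cases it may hold less often.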